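`O=[C:7]=[C:3](F)F.C[Si](C)(C)[C:1]#[CH:9]`

Question: what does exchanging the group on C1 do to the barrier and to the transition state when difluoroketene adds across an alkyne?

The ketene `O=[C:7]=[C:3](F)F` carries two fluorines on C3, and C3 is bonded to the carbonyl carbon C7. The alkynes `[CH:9]#[C:1][Si](C)(C)C` and `[CH:9]#[C:1]Cl` each carry a hydrogen on C9 and the varied group on C1. Silicon with its three methyl groups is bonded to C1 in the trimethylsilyl member, and chlorine is bonded to C1 in the chloro member. The group therefore sits directly on an atom that gains a bond. The trimethylsilyl member is drawn as `O=[C:7]=[C:3](F)F.C[Si](C)(C)[C:1]#[CH:9]>>C[Si](C)(C)[C:1]1=[CH:9][C:7](=O)[C:3]1(F)F`, and the chloro member as `O=[C:7]=[C:3](F)F.Cl[C:1]#[CH:9]>>O=[C:7]1[C:3](F)(F)[C:1](Cl)=[CH:9]1`. Two bonds form, C3-C1 and C7-C9, while C3-C7 drops to a single bond and C1-C9 drops from a triple to a double bond. Each product contains a four-membered ring.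

The forecaster reasoned that the alkyne would attack the ketene as a nucleophile and that positive character would gather on C1. The forecaster thought the chloro group would lower the alkyne's donor orbital and give a poorer nucleophile. The forecaster expected the trimethylsilyl group to raise that orbital and to support the positive character at C1. The forecaster judged that this electronic gain would outweigh any penalty from the size of the silyl group. The forecaster expected the trimethylsilyl member to have the lower barrier by a definite margin.

What follows is electronic energy at ωB97M-V/def2-TZVP on geometries from B3LYP-D3(BJ)/def2-SVP in the gas phase wherever nothing else is named, with each barrier counted from the separated molecules. The blind forecast that the trimethylsilyl member would have the lower barrier holds: the barrier in electronic energy above the separated molecules at ωB97M-V/def2-TZVP//B3LYP-D3(BJ)/def2-SVP in the gas phase for the trimethylsilyl member, 4.7 kcal/mol, is lower than that for the chloro member, 10.9 kcal/mol. On the size of the difference, the blind forecast of 2.0 kcal/mol for the gap by which the trimethylsilyl member would lie below the other, both barriers taken in electronic energy above the separated molecules at ωB97M-V/def2-TZVP//B3LYP-D3(BJ)/def2-SVP in the gas phase, came out 4.2 kcal/mol too small. In the calculation, the barrier in electronic energy above the separated molecules at ωB97M-V/def2-TZVP//B3LYP-D3(BJ)/def2-SVP in the gas phase of the trimethylsilyl member lies 6.2 kcal/mol below that of the chloro member.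

Now the transition states. The varied group sits on C1. The next bond to ask about is C3-C1. C3-C1 at the transition state of the chloro member, 2.90 Å, is longer than that bond at the transition state of the trimethylsilyl member, 2.76 Å. The other forming bond is C7-C9. Bond orders are Wiberg bond orders in the IAO basis, at B3LYP-D3(BJ)/def2-SVP. The two members are about the same in the C7-C9 distance, the mean share of their change in bond order that the two forming bonds have made and the synchronicity, all at the transition state.

Within each member the two forming bonds can be set side by side: C7-C9 at the transition state of the chloro member, 1.96 Å, is shorter than C3-C1, 2.90 Å, and C3-C1 at the transition state of the trimethylsilyl member, 2.76 Å, is longer than C7-C9, 1.99 Å. As for the progress along each bond, at the transition state of the chloro member, C3-C1 is less advanced than C7-C9, and at the transition state of the trimethylsilyl member, C7-C9 is further along than C3-C1. The transition state is early in both members.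

The step ends in the ring as drawn, and there the reaction energy in electronic energy between the separate, relaxed molecules of the two sides at ωB97M-V/def2-TZVP//B3LYP-D3(BJ)/def2-SVP in the gas phase for the chloro member, -78.0 kcal/mol, is lower than that for the trimethylsilyl member, -66.9 kcal/mol. A second pair of barriers stands beside the first: the barrier in electronic energy above the separated molecules at B3LYP-D3(BJ)/def2-SVP in the gas phase for the chloro member, 5.3 kcal/mol, is higher than that for the trimethylsilyl member, -0.3 kcal/mol.

Does the C3-C1 distance go along with the barrier here?

In this pair the lower barrier in electronic energy above the separated molecules at ωB97M-V/def2-TZVP//B3LYP-D3(BJ)/def2-SVP in the gas phase goes with the shorter C3-C1 distance at the transition state.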